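`CCC[C:9]1=[CH:6][C@H:8](C)[N:4]=[N:3][CH2:5]1`

Two bonds have to be broken, C8-N4 and C5-N3, and none has to be made between atoms that are unbonded in the reactant; every other change is a change of order among atoms already joined. N3-N4 rises to a triple bond, C8-C6 rises to a double bond, C9-C5 rises to a double bond, and C6-C9 drops to a single bond.

The reactant, `CCCC1=C[C@H](C)N=NC1`, is a six-membered ring of four carbons and two adjacent nitrogens. With its labels it reads `CCC[C:9]1=[CH:6][C@H:8](C)[N:4]=[N:3][CH2:5]1`. Going round the ring, C5 is a methylene carbon bonded to N3, and N3 is doubly bonded to N4, which is bonded to C8. C8 carries a methyl group and one hydrogen and is the one stereocentre of the ring. C8 is bonded to C6, which carries a hydrogen and is doubly bonded to C9. C9 carries the propyl group and is bonded to C5, which completes the ring. Neither nitrogen carries a substituent. Of the two carbons that lose a nitrogen, one is the methyl-bearing stereocentre and the other is the unsubstituted methylene carbon.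

The two nitrogen atoms leave as dinitrogen, `N#N`. The four former ring carbons make up the open chain C5, C9, C6, C8 of the diene `C=C(/C=C/C)CCC`, labelled `CCC[C:9](/[CH:6]=[CH:8]/C)=[CH2:5]`. C5 is now a terminal methylene end with its two hydrogens. C9 holds the propyl group at the branching point of the diene, and C6 keeps its hydrogen. C8 still has its methyl group and its hydrogen, but it is now a double-bond carbon and no stereocentre. The double bond at C8 is drawn with C9 and the methyl group on opposite sides. The propyl and methyl groups themselves have no bond that changes.

As drawn, this reaction is a retro-Diels-Alder loss of dinitrogen from a 3,6-dihydropyridazine to a diene; a card of that class is counted over 36 such reactions that we have computed ourselves, each with a path that joins its two ends; all of them are computed here along the path that forms the new stereogenic double bond in the (E) form, start from a 3,6-dihydropyridazine with groups beside nitrogen and on the double bond, and vary in the group on a double-bond carbon of 3,6-dihydropyridazine, with a fixed methyl group on the saturated ring carbon on the far side of the double bond. A barrier counts from the minimum at the reactant end of the path; all energies are electronic, at ωB97M-V/def2-TZVP//B3LYP-D3(BJ)/def2-SVP in the gas phase. Eight of ten barriers of the card lie between 11.6 kcal/mol and 12.9 kcal/mol; the median is 12.3 kcal/mol. With each member left out in turn, the median of the others misses its barrier by 0.5 kcal/mol on the mean and comes within two kcal/mol for 97% of them. This reaction's own estimate, made without it, is 12.3 kcal/mol. The barrier from the calculation itself is 12.8 kcal/mol. Among the card's barriers this one lies at the upper edge of the span that holds eight of ten. The estimate is 0.5 kcal/mol too low; this miss is about as large as the card's mean error, 0.5 kcal/mol. At the saddle point, C8-N4 measures 1.84 Å to 1.90 Å in eight of ten of the card's reactions, 1.88 Å by the card's estimate and 1.85 Å in the calculation; C5-N3 measures 1.74 Å to 1.81 Å in eight of ten of the card's reactions, 1.77 Å by the card's estimate and 1.81 Å in the calculation. As judged by how far its bonds have changed, the saddle point is early.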